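`O=c1o[cH:2][cH:5][cH:3][c:8]1Cl.[CH:1]#[CH:4]>>O=C1O[C@@H:2]2[CH:5]=[CH:3][C@@:8]1(Cl)[CH:1]=[CH:4]2`

`O=c1o[cH:2][cH:5][cH:3][c:8]1Cl.O=[N+]([O-])c1ccc([C:1]#[CH:4])cc1>>O=C1O[C@@H:2]2[CH:5]=[CH:3][C@@:8]1(Cl)[C:1](c1ccc([N+](=O)[O-])cc1)=[CH:4]2`

Each of the two reactions drawn here, read from left to right, is a Diels-Alder reaction of a 2-pyrone with an alkyne.

One change separates the two drawings: on C1 the hydrogen member carries a hydrogen atom, and the 4-nitrophenyl member carries a 4-nitrophenyl group. Both members start from the same pyrone, a six-membered ring of five carbons and one oxygen, with a carbonyl group on one of the two carbons bonded to that oxygen. Going round the ring from the oxygen the other way, the atoms are C2, C5, C3 and C8. C8 carries the chlorine and is bonded to the carbonyl carbon. The alkyne of the hydrogen member is ethyne, with one hydrogen on each of C1 and C4. In the 4-nitrophenyl member, C4 carries a hydrogen and C1 carries the aryl group.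

In both members C8-C1 forms and C2-C4 forms, and no bond breaks as drawn. C3-C5 rises to a double bond, C8-C3 drops to a single bond, C5-C2 drops to a single bond, and C1-C4 drops from a triple to a double bond.

The changed group sits directly on an atom that gains a bond, with its ipso carbon attached to C1. Its nitro group stands on the benzene ring, opposite that carbon.

Each product is a bridged bicyclic lactone: a six-membered carbocycle with two carbon-carbon double bonds, spanned by the ester group. The bridgeheads are C2, bonded to the ester oxygen, and C8, which carries the chlorine.

One set of geometries, from the gas phase, serves both media; every barrier below is an electronic energy at B3LYP-D3(BJ)/def2-SVP; which barrier is the lower is said only for gaps over 1.0 kcal/mol; a barrier means, for both members, the height above the separated molecules.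

In the gas phase the barrier is 17.9 kcal/mol for the hydrogen member and 12.3 kcal/mol for the 4-nitrophenyl member: the 4-nitrophenyl member has the lower barrier, by 5.6 kcal/mol.

The hydrogen member's barrier stands at 18.6 kcal/mol and the 4-nitrophenyl member's at 12.6 kcal/mol in a conductor-like polarizable continuum model of toluene; between the two lies a gap of 6.0 kcal/mol, the 4-nitrophenyl member being the lower.

Going from the gas phase to the conductor-like model of toluene, the barrier of the hydrogen member moves by +0.7 kcal/mol, that of the 4-nitrophenyl member by +0.3 kcal/mol; the 4-nitrophenyl member's barrier less the hydrogen member's makes a gap of -5.6 kcal/mol before the change and of -6.0 kcal/mol after, a move of 0.4 kcal/mol.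

Among 533 counted pairs that 315 reactions of the class form, a barrier's move has a median size of 0.7 kcal/mol, a gap's move one of 0.2 kcal/mol, and eight of ten gaps move by no more than 0.5 kcal/mol; 344 of the pairs have a gap that is called in the gas phase: in the conductor-like model of toluene the order is kept in 320 of these, turned round in none and too close to call in 24; this pair is one of those counted.

For a further pair of this class, the gap in the conductor-like model of toluene is estimated as the gap in the gas phase, plus or minus 0.5 kcal/mol in eight cases of ten; a barrier by itself moves by 0.7 kcal/mol in the median, at least twice as far as a gap (0.2 kcal/mol); the 0.5 kcal/mol comes from the spread of the gaps' moves and says nothing of the error of the continuum model.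

Worked on this pair: a move of 0.4 kcal/mol, within the allowance of 0.5 kcal/mol; and the order stands: the lower barrier is the 4-nitrophenyl member's in the gas phase and in the conductor-like model of toluene.

How often such an estimate holds was counted on some computed cases of the class; for further cases it may hold less often.

Outside that comparison, on the same geometries, the more reliable ωB97M-V/def2-TZVP gives gas-phase barriers of 21.9 kcal/mol for the hydrogen member and 20.6 kcal/mol for the 4-nitrophenyl member.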